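Two bonds have to break in `COC(=O)[C@]1(OC(C)=O)C[C@@H:1]2[CH:3]=[CH:6][C@H:7]1[C:8](=O)[O:9]2>>O=[C:8]=[O:9].COC(=O)[C@]1(OC(C)=O)C[CH:1]=[CH:3][CH:6]=[CH:7]1`, C7-C8 and C1-O9, and no bond has to form between atoms that start apart. The reactant is a lactone built on a six-membered carbon ring. Four atoms of that ring carry labels: C1 and C7 are its two saturated methine carbons, and C3 and C6 lie between them as the ring's one alkene, C3 on C1 and C6 on C7. The lactone unit links C7 to C1 across the ring: C7 holds the carbonyl carbon C8, and C8 holds O9, which is attached to C1. The other path round the carbon ring, from C1 to C7, runs through two unlabelled atoms, a methylene carbon on C1 and a quaternary carbon on C7. That quaternary carbon bears a methyl ester group and an acetoxy group. C8, O9 and the carbonyl oxygen on C8 leave as carbon dioxide, in which O9-C8 rises to a double bond. In the carbon ring, C3-C1 and C7-C6 rise to double bonds, while C6-C3 drops to a single bond. New in the ring is a conjugated diene, with C1 and C7 as its outer carbons and C3 and C6 as its inner pair, each of the four bearing one hydrogen. The numbers of 30 reactions of our own computing, each, as drawn, a retro-Diels-Alder loss of carbon dioxide from the bicyclic adduct of a 2-pyrone and an alkene, stand together on a card (a summary in numbers, counted over reactions of one class) of this reaction's class; without exception they start from the adduct of 2-pyrone or methyl 2-pyrone-5-carboxylate and a 1,1-disubstituted alkene. The setting: electronic energy, ωB97M-V/def2-TZVP//B3LYP-D3(BJ)/def2-SVP, the gas phase; a barrier is measured from the minimum at the reactant end of the path. 38.0 kcal/mol is the card's median barrier, and 35.9 kcal/mol to 39.7 kcal/mol holds eight of ten of its barriers. On its own members, one left out at a time, the card's estimate errs by 1.2 kcal/mol on the mean and stays within two kcal/mol for 80% of them. For this reaction, left out of the count, the card says 38.1 kcal/mol. This reaction's calculated barrier is 37.1 kcal/mol. The range of eight in ten of the card's barriers has this one inside it. 1.0 kcal/mol too high: so the estimate came out, a miss about as large as the card's mean error of 1.2 kcal/mol. At the saddle point, for C7-C8 the card's middle eight tenths run from 1.77 Å to 1.84 Å, the card's estimate is 1.82 Å, the calculated length 1.80 Å; for C1-O9 the card's middle eight tenths run from 2.11 Å to 2.23 Å, the card's estimate is 2.16 Å, the calculated length 2.18 Å.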